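The reactant `C/[CH:2]=[N+:9]1\CCC(=O)[N-:1]1` carries a methyl group on C2, and a double bond joins C2 to N9, the ring nitrogen with the formal positive charge. N9 is bonded directly to N1, the ring nitrogen with the formal negative charge. N1 is in turn bonded to the carbon of the ring's carbonyl group, and two methylene groups complete this five-membered ring. The other reactant, `C1C[C:3](=[O:8])C1`, is a four-membered ring in which C3 bears O8 through a double bond and has a methylene group on either side. The step joins these two molecules: `C/[CH:2]=[N+:9]1\CCC(=O)[N-:1]1.C1C[C:3](=[O:8])C1>>C[C@@H:2]1[N:9]2CCC(=O)[N:1]2[O:8][C:3]12CCC2`. Two bonds form, C2-C3 and N1-O8. C2-N9 drops to a single bond. C3-O8 drops to a single bond as well. The formal charges on the two nitrogens are gone from the product as drawn. That product has a new five-membered ring, fused to the old one at the nitrogen-nitrogen bond, and the four-membered ring shares one atom with the new ring. The step drawn here, read from left to right, is a 1,3-dipolar cycloaddition of an azomethine imine to a carbonyl group. This way round is one of two ways in which these two partners could add; calculation alone does not settle which way such partners take in an experiment.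

The saddle point and the minima on both sides were optimised at B3LYP-D3(BJ)/def2-SVP, and each of the other levels is a single point on those structures. How high is the barrier at each level? What reaction energy does each level give? How far does each barrier lie from the value at the level of the geometry? From here on, what follows is electronic energy at B3LYP-D3(BJ)/def2-SVP in the gas phase, with each barrier counted from the separated molecules, wherever nothing else is named. Over the five levels in the calculation, the barrier in electronic energy above the separated molecules in the gas phase, always with the saddle point and the minima on both sides as optimised at B3LYP-D3(BJ)/def2-SVP, comes to 19.7 kcal/mol at B3LYP-D3(BJ)/def2-SVP, 25.3 kcal/mol at B3LYP-D3(BJ)/def2-TZVP, 26.7 kcal/mol at M06-2X/def2-TZVP, 17.7 kcal/mol at PBE0-D3(BJ)/def2-SVP and 22.1 kcal/mol at PBE0-D3(BJ)/def2-TZVP.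

Now the reaction energies, for the step read from left to right. The calculation arrives at a reaction energy of 14.1 kcal/mol at B3LYP-D3(BJ)/def2-SVP in the gas phase, in electronic energy, between the separate, relaxed molecules of the two sides. Next comes a reaction energy of 21.0 kcal/mol at B3LYP-D3(BJ)/def2-TZVP//B3LYP-D3(BJ)/def2-SVP in the gas phase, in electronic energy, between the separate, relaxed molecules of the two sides. The series continues with a reaction energy of 11.7 kcal/mol at M06-2X/def2-TZVP//B3LYP-D3(BJ)/def2-SVP in the gas phase, in electronic energy, between the separate, relaxed molecules of the two sides. Then stands a reaction energy of 6.9 kcal/mol at PBE0-D3(BJ)/def2-SVP//B3LYP-D3(BJ)/def2-SVP in the gas phase, in electronic energy, between the separate, relaxed molecules of the two sides. The series closes with a reaction energy of 11.6 kcal/mol at PBE0-D3(BJ)/def2-TZVP//B3LYP-D3(BJ)/def2-SVP in the gas phase, in electronic energy, between the separate, relaxed molecules of the two sides.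

The barriers can now be set against the level of the geometry, one level at a time and in the same order. With B3LYP-D3(BJ)/def2-SVP as the reference, B3LYP-D3(BJ)/def2-TZVP//B3LYP-D3(BJ)/def2-SVP gives a barrier, counted from the separated molecules, that is 5.6 kcal/mol higher, in electronic energy in the gas phase. Next, with B3LYP-D3(BJ)/def2-SVP as the reference, M06-2X/def2-TZVP//B3LYP-D3(BJ)/def2-SVP gives a barrier, counted from the separated molecules, that is 7.0 kcal/mol higher, in electronic energy in the gas phase. For the third level, with B3LYP-D3(BJ)/def2-SVP as the reference, PBE0-D3(BJ)/def2-SVP//B3LYP-D3(BJ)/def2-SVP gives a barrier, counted from the separated molecules, that is 2.0 kcal/mol lower, in electronic energy in the gas phase. For the fourth, with B3LYP-D3(BJ)/def2-SVP as the reference, PBE0-D3(BJ)/def2-TZVP//B3LYP-D3(BJ)/def2-SVP gives a barrier, counted from the separated molecules, that is 2.4 kcal/mol higher, in electronic energy in the gas phase.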